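Let us begin with what the board shows. We have two five-membered rings, `CC(=O)c1ccc([C:9]2=[C:2](Cl)[C:1](=[O:8])[C:4](=[O:10])[O:3]2)cc1` and `[O:10]=[C:4]1[O:3][C:9](c2ccccc2F)=[C:2](Cl)[C:1]1=[O:8]`, built alike. Going round, O3, C4, C1, C2 and C9 close the ring. C4 carries O10, C1 carries O8, C2 carries the chlorine, and C9 carries the aryl group. For the 4-acetylphenyl member we write the step as `CC(=O)c1ccc([C:9]2=[C:2](Cl)[C:1](=[O:8])[C:4](=[O:10])[O:3]2)cc1>>CC(=O)c1ccc([C:9]([C:2](Cl)=[C:1]=[O:8])=[O:3])cc1.[C-:4]#[O+:10]`. Two bonds break, O3-C4 and C4-C1, and C4 leaves with O10 as carbon monoxide.

What differs between the two members is one group, the one on C9: 4-acetylphenyl in one, 2-fluorophenyl in the other. C9 breaks none of its bonds, yet it stands right next to O3, one end of a breaking bond. What can we make of that from the structures alone?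

The forecaster reasoned that O3 would let go of C4 and become a ketone oxygen on C9. It reasoned that an aryl ring able to donate electron density would ease that change. A para-acetyl group should drain density from the ring, and it should make the aryl a poorer partner for the forming carbonyl. An ortho fluorine should leave the ring's donating capacity largely intact. The forecaster expected the 2-fluorophenyl member to react more easily. It reasoned that the effect would have to pass through one aromatic ring, and it expected a small margin.

What follows is electronic energy at ωB97M-V/def2-TZVP on geometries from B3LYP-D3(BJ)/def2-SVP in the gas phase wherever nothing else is named, with each barrier counted from the reactant at its lowest located minimum. The blind forecast that the 2-fluorophenyl member would have the lower barrier holds: the barrier in electronic energy above the reactant at its lowest located minimum at ωB97M-V/def2-TZVP//B3LYP-D3(BJ)/def2-SVP in the gas phase for the 4-acetylphenyl member, 32.6 kcal/mol, is higher than that for the 2-fluorophenyl member, 31.2 kcal/mol. On the size of the effect, the blind forecast of 0.8 kcal/mol for the gap by which the 2-fluorophenyl member would lie below the other, both barriers taken in electronic energy above the reactant at its lowest located minimum at ωB97M-V/def2-TZVP//B3LYP-D3(BJ)/def2-SVP in the gas phase, came out 0.6 kcal/mol too small, which counts as a hit. Across the pair, the barrier in electronic energy above the reactant at its lowest located minimum at ωB97M-V/def2-TZVP//B3LYP-D3(BJ)/def2-SVP in the gas phase of the 2-fluorophenyl member lies 1.4 kcal/mol below that of the 4-acetylphenyl member.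

Now we take each transition state in turn. By bond order is meant the Wiberg bond order in the IAO basis, by charge the IAO charge, at B3LYP-D3(BJ)/def2-SVP. The group stands on C9, beside O3. The bonds to ask about are O3-C4 and then C4-C1. At the transition state of the 4-acetylphenyl member, C4-C1 is less advanced than O3-C4. Turning to the other member, at the transition state of the 2-fluorophenyl member, O3-C4 is further along than C4-C1.

We then set the remaining measures at these saddle points side by side. The two members are about the same in the mean share of their change in bond order that the two breaking bonds have made, the charge on O3, the charge on C4, the charge on C1 and the synchronicity, all at the transition state. And where do these saddle points sit along the path? The transition state is late in both members.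

Where does the step end? The reaction energy in electronic energy between the separate, relaxed molecules of the two sides at ωB97M-V/def2-TZVP//B3LYP-D3(BJ)/def2-SVP in the gas phase for the 2-fluorophenyl member, 18.5 kcal/mol, is lower than that for the 4-acetylphenyl member, 20.1 kcal/mol.

We close on the barriers once again. The barrier in electronic energy above the reactant at its lowest located minimum at B3LYP-D3(BJ)/def2-SVP in the gas phase for the 4-acetylphenyl member, 35.0 kcal/mol, is higher than that for the 2-fluorophenyl member, 32.6 kcal/mol.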